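`C=[C:5]1[O:2][C:3](=O)[C@:9]1(C)c1ccco1`

Look at what the reactant carries. Its ring has four members: C5, O2, C3 and C9. C5 bears an exocyclic methylene group, C3 bears a carbonyl oxygen, and C9 bears a methyl group and a furan ring, joined through the furan carbon next to the furan oxygen. Here is the step as drawn: `C=[C:5]1[O:2][C:3](=O)[C@:9]1(C)c1ccco1>>C=[C:5]=[O:2].C[C:9](c1ccco1)=[C:3]=O`. As drawn, from left to right, this step is a [2+2] cycloreversion of a 4-alkylidene beta-lactone to two ketenes. Which bonds break, then? Two of them, on opposite sides of the ring: C9-C5 and C3-O2. And the other two ring bonds? O2-C5 rises to a double bond, and C9-C3 rises to a double bond. What are the two products? One is ketene itself, in which C5 is double-bonded to the methylene carbon and to O2. The other is a ketene with two substituents: C9 holds the methyl group and the furan ring, and C3 is double-bonded to C9 and to its oxygen. You can also read off the fate of the stereocentre drawn at C9: in the product, C9 has three neighbours and carries no stereo mark.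

All barriers rest on electronic energies from B3LYP-D3(BJ)/def2-SVP; the structures are the gas-phase ones throughout, and a solvent model is laid on them in single-point calculations; each barrier stands above the reactant at its lowest located minimum. This step has a barrier of 47.4 kcal/mol in the gas phase and one of 44.6 kcal/mol in a conductor-like polarizable continuum model of acetonitrile: the change of medium shifts the barrier by -2.8 kcal/mol. Among the steps counted for the class, 55 in all, the shift of the barrier has -4.7 kcal/mol as its median and -7.1 kcal/mol to -2.9 kcal/mol as the span of eight in ten; this step is one of the counted; it lies above that span. If a further step of this class is in question, to get the barrier in the conductor-like model of acetonitrile, take 4.7 kcal/mol off the one in the gas phase, plus or minus 2.4 kcal/mol, the span's greatest distance from the median; no error of a continuum model is in that margin, only the spread of the shift; with 2.4 kcal/mol of margin on 4.7 kcal/mol, eight cases of ten share the sign of the shift, while its size runs from -7.1 kcal/mol to -2.9 kcal/mol. Carried out on this step, the rule gives 47.4 kcal/mol less 4.7 kcal/mol, that is 42.7 kcal/mol, while the conductor-like model of acetonitrile gives 44.6 kcal/mol; the two lie 1.9 kcal/mol apart, inside the margin; had nothing been taken off, 2.8 kcal/mol would lie between the two; a step past the span's end nearer the median may still be inside the margin, which goes by the longer side.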